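`[CoH:5]<-1(<-[C-]#[O+])(<-[P:3](c2ccccc2)(c2ccccc2)c2ccccc2)(<-[CH2:4]=[CH:1]1CN(CC#N)C(=O)[C@@H](N)C(C)(C)C)<-[C-]#[O+]`

The organic partner is a terminal alkene, held side-on on cobalt through C1 and C4; C4 is the bare methylene end, while C1 carries the chain, a methylene on an amide nitrogen that also bears a cyanomethyl group, with the acyl side built from tert-leucine and its free amino group. The whole step reads `[CoH:5]<-1(<-[C-]#[O+])(<-[P:3](c2ccccc2)(c2ccccc2)c2ccccc2)(<-[CH2:4]=[CH:1]1CN(CC#N)C(=O)[C@@H](N)C(C)(C)C)<-[C-]#[O+]>>[Co:5](<-[C-]#[O+])(<-[P:3](c1ccccc1)(c1ccccc1)c1ccccc1)(<-[C-]#[O+])[CH2:4][CH2:1]CN(C(=O)[C@H](C(C)(C)C)N)CC#N`. What happens here is a hydride shift from cobalt to the inner carbon of a bound alkene. The ligands of Co5 at the start include triphenylphosphine and two carbon monoxide ligands; the phosphine carries phenyl rings on P3, each carbonyl ligand sits on Co5 through carbon, and H5 is bonded directly to the metal. A neural network potential named OrbMol v2 yielded both energies and geometries; OrbMol v2 was fitted to ωB97M-V/def2-TZVPD, and a small network taught at that level on similar steps corrected energies and geometries alike. C1-H5 forms while Co5-H5 and Co5-C1 turn into an agostic contact. At the end H5 and C1 are held by Co5 in an agostic contact that is not drawn. In the drawn end, C4 is singly bonded to Co5 as an alkyl carbon, the C1-C4 double bond has become a single bond, and the amide chain on C1 is unchanged.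

The drawing leaves several matters open. How does the alkene lie at the start? The alkene starts lined up with the bond from Co5 to H5. Where does the phosphine stand on the metal, and does it move? On Co5, P3 starts beside H5, and at the end it still stands beside H5. Which spin state applies, and how many ligand arrangements enter? The complex was taken as a singlet throughout, and one arrangement of the ligands was computed. What of the nitrile, the amide and the free amino group? No other reactive group of the molecule was tested.

The shape can now be followed outward from the moving hydrogen. Co5-H5 measures 1.49 Å in the transition state, against 1.47 Å in the first minimum and 1.72 Å in the second minimum, and at the transition state C1-H5 is 1.61 Å, in the second minimum 1.17 Å. The contacts between the metal and the alkene carbons come next. Co5-C1 is 2.22 Å in the first minimum, 2.13 Å at the saddle and 2.20 Å in the second minimum, and at the saddle point Co5-C4 is 2.08 Å, in the second minimum 1.95 Å. Then comes the organic partner itself. C1-C4 moves from 1.36 Å through 1.40 Å at the saddle point to 1.50 Å. Among the ligands that stay in place, P3 can be followed through the step. Co5-P3 is 2.19 Å in the first minimum, 2.21 Å in the transition state and 2.26 Å in the second minimum. The saddle geometry is given by its angles. The angle C4-Co5-H5 is 88° at the saddle, and the angle Co5-H5-C1 measures 87° at the saddle.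

The energies come last. The scale is gas-phase electronic energy, from the starting form. The path crosses a saddle point 2.5 kcal/mol above the start. The barrier belongs to a single initial conformer. The end lies 3.4 kcal/mol below the start, and the product faces 5.9 kcal/mol for the reverse step. In one direction, forward or back, the barrier is near the error of the method, and electronic energies contain no zero-point energy, and a hydrogen moves in this step. The drawing fixed which carbon ends on cobalt, and the calculation did not choose it.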